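The question is how high the barrier of the step `c1ccc([C:6]#[N+:2][S-:3])cc1.c1coc([C:5]#[CH:8])c1>>c1ccc(-[c:6]2[n:2][s:3][cH:8][c:5]2-c2ccco2)cc1` lies, how long the two forming bonds are at its transition state, and what that transition state looks like.

On seeing the structures, the forecaster reasoned that closing the five-membered ring would give the step a large driving force. The step drawn here, read from left to right, is a 1,3-dipolar cycloaddition of a nitrile sulfide to an alkyne. Partner A is `[S-:3][N+:2]#[C:6]c1ccccc1`, which bears N2, S3 and C6, and partner B is `[CH:8]#[C:5]c1ccco1`, which bears C5 and C8.

The drawing can be read atom by atom. N2 stands between C6 and S3, with a formal positive charge on N2 and a formal negative charge on S3. C6 carries the phenyl ring. C5 carries the furan ring, and C8 is the terminal carbon of the triple bond, with its hydrogen. Two bonds form, C6-C5 and S3-C8, and they close the ring that holds C6, N2, S3, C8 and C5. In the product the phenyl ring still stands on C6, the furan ring still stands on C5, and the hydrogen still stands on C8.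

The forecaster concluded that the transition state would be early because bond formation should be slight and the driving force large. It reasoned that a sulfur-carbon bond would be long even in the finished ring. The forecaster expected S3-C8 to stay long at the transition state and the carbon-carbon contact C6-C5 to be the shorter of the two. The forecaster thought that bending both linear fragments toward the ring would cost some energy. It also thought that a nitrile sulfide would be a reactive partner and that an alkyne conjugated to the furan ring would be a good one. It reasoned that the polar attraction and the forming ring should keep the barrier above the complex of the two partners within bounds.

The calculation can now take these points one at a time, and the question of geometry comes first. The optimised structure has C6-C5 at 2.38 Å at the transition state. The forecast of 2.25 Å for C6-C5 turned out 0.13 Å too short, which counts as a hit. The second new contact comes out with S3-C8 at 2.54 Å. The forecast of 2.65 Å for S3-C8 turned out 0.11 Å too long, which counts as a hit. For comparison, the finished ring has C6-C5 at 1.45 Å at the product end of the path and S3-C8 at 1.72 Å.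

How far have the bonds come in electronic terms? Charges are IAO charges and bond orders are Wiberg bond orders in the IAO basis, at B3LYP-D3(BJ)/def2-SVP. The saddle point carries a C6-C5 bond order of 0.21 at the transition state and an S3-C8 bond order of 0.31. C6-C5 has made 18% of its change in bond order, and S3-C8 has made 25% of its change in bond order. On average the two forming bonds stand at 21% of their change in bond order. The two bonds drawn as triple bonds in the partners deserve a look as well, and the calculation gives a C6-N2 bond order of 2.18 and a C5-C8 bond order of 2.50. The pair of forming bonds has a synchronicity of 0.83 at the transition state. The blind forecast that the transition state would be early holds: this is an early transition state.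

The frontier orbitals and the charges describe the contact between the two molecules. Partner A has the HOMO of partner A at -5.7 eV at B3LYP-D3(BJ)/def2-SVP and the LUMO of partner A at -1.9 eV at B3LYP-D3(BJ)/def2-SVP. Partner B has the HOMO of partner B at -6.2 eV at B3LYP-D3(BJ)/def2-SVP and the LUMO of partner B at -0.9 eV at B3LYP-D3(BJ)/def2-SVP. The gap from the HOMO of partner B to the LUMO of partner A at B3LYP-D3(BJ)/def2-SVP, 4.2 eV, is smaller than the gap from the HOMO of partner A to the LUMO of partner B at B3LYP-D3(BJ)/def2-SVP, 4.9 eV. On the charge between the partners, partner A has given up 0.11 e of charge at the transition state, and partner B has taken up 0.11 e of charge at the transition state. The sulfur atom shows S3 with a charge of -0.11 e at the reactant end of the path and S3 with a charge of 0.07 e at the transition state.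

The energy of the step remains to be answered. The setting, unless another is named: electronic energy, ωB97M-V/def2-TZVP//B3LYP-D3(BJ)/def2-SVP, the gas phase, with a barrier measured from the complex of the two partners. The path runs in one stage. The price of reshaping the partners is plain from the distortion energies: the electronic distortion energy of partner A at B3LYP-D3(BJ)/def2-SVP in the gas phase, 14.4 kcal/mol, is larger than that of partner B, 10.1 kcal/mol. Against that cost stands an electronic interaction energy of -18.1 kcal/mol between the two distorted partners at the transition state at B3LYP-D3(BJ)/def2-SVP in the gas phase. The whole path carries a reaction energy of -78.3 kcal/mol in electronic energy between the minima at the two ends of the path at ωB97M-V/def2-TZVP//B3LYP-D3(BJ)/def2-SVP in the gas phase. From the separated partners the calculation offers a 6.3 kcal/mol barrier in electronic energy above the separated molecules at B3LYP-D3(BJ)/def2-SVP in the gas phase. From the complex, the step has a 17.1 kcal/mol barrier in electronic energy above the complex of the two partners at ωB97M-V/def2-TZVP//B3LYP-D3(BJ)/def2-SVP in the gas phase. The blind forecast of 12.0 kcal/mol for the barrier in electronic energy above the complex of the two partners at ωB97M-V/def2-TZVP//B3LYP-D3(BJ)/def2-SVP in the gas phase turned out 5.1 kcal/mol too low.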